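`CCO[C:5](=[O:9])[CH2:6][OH:4]`

Question: what does replacing the ethoxy group on C5 by a 2-hydroxyethyl group do to the barrier of this double hydrogen shift, and what differs at the two transition states?

Start from the structures as drawn. In `CCO[C:5](=[O:9])[CH2:6][OH:4]` the carbonyl carbon C5 carries the ethoxy group, the carbonyl oxygen O9 and the neighbouring carbon C6, which in turn holds H6 and the hydroxyl group made of O4 and H4. In `OCC[C:5](=[O:9])[CH2:6][OH:4]` everything is the same except that a 2-hydroxyethyl group stands on C5. The varied group therefore sits directly on an atom that receives a new bond. In both members C5-H6 forms and O9-H4 forms, while C6-H6 breaks and O4-H4 breaks; the reacting atoms form a ring of six atoms at the transition state. The products are `CCO[C@@H](O)C=O` and `O=C[C@@H](O)CCO`.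

The forecaster reasoned that the barrier would depend on how willingly C5 accepts the migrating hydrogen. It reasoned that an oxygen lone pair of the ethoxy group would feed into the carbonyl and would have to be given up as C5 becomes tetrahedral. The forecaster thought that the carbon-bound group offers no such lone pair and that its remote hydroxyl would be too distant to matter. The 2-hydroxyethyl member was thus expected to have the lower barrier.

For the energies, what follows is electronic energy at ωB97M-V/def2-TZVP on geometries from B3LYP-D3(BJ)/def2-SVP in the gas phase wherever nothing else is named, with each barrier counted from the minimum at the reactant end of the path. On the ranking of the two, the blind forecast that the 2-hydroxyethyl member would have the lower barrier holds: the barrier in electronic energy above the minimum at the reactant end of the path at ωB97M-V/def2-TZVP//B3LYP-D3(BJ)/def2-SVP in the gas phase for the ethoxy member, 59.5 kcal/mol, is higher than that for the 2-hydroxyethyl member, 45.7 kcal/mol. In the calculation, the barrier in electronic energy above the minimum at the reactant end of the path at ωB97M-V/def2-TZVP//B3LYP-D3(BJ)/def2-SVP in the gas phase of the 2-hydroxyethyl member lies 13.8 kcal/mol below that of the ethoxy member. The blind forecast of 7.0 kcal/mol for the gap by which the 2-hydroxyethyl member would lie below the other, both barriers taken in electronic energy above the minimum at the reactant end of the path at ωB97M-V/def2-TZVP//B3LYP-D3(BJ)/def2-SVP in the gas phase, came out 6.8 kcal/mol too small.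

Now the transition states; the bond orders are of Wiberg's kind, in the IAO basis and the charges are IAO charges, at B3LYP-D3(BJ)/def2-SVP. The bond that lands on the varied carbon comes up among the shared features: the two members are about the same in the share of its change in bond order that C5-H6 has made, the charge on O4, the charge on H4 and the charge on O9, all at the transition state. For the bond that releases H6, the share of its change in bond order that C6-H6 has made at the transition state of the 2-hydroxyethyl member, 45%, is smaller than that at the transition state of the ethoxy member, 51%. Turning to the proton relay between the oxygens, the share of its change in bond order that O4-H4 has made at the transition state of the ethoxy member, 84%, is larger than that at the transition state of the 2-hydroxyethyl member, 76%, and the share of its change in bond order that O9-H4 has made at the transition state of the 2-hydroxyethyl member, 75%, is smaller than that at the transition state of the ethoxy member, 81%. Within the ethoxy member, O4-H4 is further along than C6-H6 at the transition state of the ethoxy member. Within the other member, at the transition state of the 2-hydroxyethyl member, O4-H4 is further along than C6-H6.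

On the carbon that bears the varied group, the charge on C5 at the transition state of the ethoxy member, 0.42 e, is more positive than that at the transition state of the 2-hydroxyethyl member, 0.27 e. As to where each step ends, the reaction energy in electronic energy between the minima at the two ends of the path at ωB97M-V/def2-TZVP//B3LYP-D3(BJ)/def2-SVP in the gas phase for the 2-hydroxyethyl member, 5.3 kcal/mol, is lower than that for the ethoxy member, 19.7 kcal/mol.

And the charge on the migrating hydrogen H6? In this pair the lower barrier in electronic energy above the minimum at the reactant end of the path at ωB97M-V/def2-TZVP//B3LYP-D3(BJ)/def2-SVP in the gas phase goes with the more positive charge on H6 at the transition state.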